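The ring in which the bonds change counts five atoms at the transition state of the reaction `C=C[N:5]=[N+:3]=[N-:8].CC(C)[C:2](C)=[CH2:7]>>C=C[N:5]1[N:3]=[N:8][CH2:7][C@@:2]1(C)C(C)C`. Three of these atoms, N5, N3 and N8, are the nitrogen chain of vinyl azide. N5 carries the vinyl group and stands at one end of the chain, N3 in the middle bears the formal positive charge, and N8 at the far end bears the formal negative charge. The other two atoms, C2 and C7, are the double-bonded carbons of an alkene with six carbons in all. C7 is a terminal methylene carbon, and C2 carries a methyl group and an isopropyl group. N5 attaches to the substituted carbon: N5-C2 forms. The terminal nitrogen attaches to the methylene end: N8-C7 forms. In the same step, C2-C7 drops to a single bond and N5-N3 drops to a single bond. What is new in the product is the closed ring: N5 now has three bonded neighbours, C2 is a stereocentre, and the formal charges on N3 and N8 are gone.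

We have computed 31 reactions of this reaction's class ourselves and counted them into a card (a summary in numbers, counted over reactions of one class); as drawn, each of them is a 1,3-dipolar cycloaddition of an azide to an alkene; without exception they pair an azide with 1,1-dicyanoethene or a 1,1-disubstituted alkene; the card takes, of each reaction, the path that bonds the substituted carbon of the alkene to the substituted nitrogen of the azide. Energies are electronic energies at ωB97M-V/def2-TZVP//B3LYP-D3(BJ)/def2-SVP in the gas phase; a barrier counts from the separated molecules. From 16.0 kcal/mol to 20.4 kcal/mol run the middle eight tenths of the card's barriers; the median of all is 17.8 kcal/mol. As an estimate for a member left out, the median of the others has a mean absolute error of 1.3 kcal/mol; for 77% of the members it lies within two kcal/mol. The card's estimate for this reaction, made without it, comes to 17.7 kcal/mol. The calculation on this reaction itself puts the barrier at 19.3 kcal/mol. Against the card's middle eight tenths this barrier lies inside the span. The estimate missed by 1.6 kcal/mol, too low; that is about as large as the card's mean error of 1.3 kcal/mol. At the saddle point, for N5-C2 eight of ten of the card's reactions have 2.17 Å to 2.32 Å, the card estimates 2.20 Å, and the calculation gives 2.23 Å; for N8-C7 eight of ten of the card's reactions have 1.88 Å to 2.10 Å, the card estimates 2.02 Å, and the calculation gives 2.10 Å. Of the two forming bonds, estimate and calculation have the same one as the longer: N5-C2.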